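What does the step `CC(C)C/[CH:1]=[CH:6]/[C:7](C)(C)[S:2][C:3]#[N:9]>>CC(C)C[C@H:1]([CH:6]=[C:7](C)C)[N:9]=[C:3]=[S:2]` do to its labelled atoms?

At first sight the forecaster pictured the thiocyanate unit pivoting across the allyl fragment as a three-atom bridge. The drawing fixes the bonds. N9-C1 is the new bond, S2-C7 breaks, and C3 stays on S2 on both sides of the arrow. C3-S2 rises to a double bond, and N9-C3 drops from a triple to a double bond. C6-C1 drops to a single bond, and C7-C6 rises to a double bond. The product carries a new stereocentre at C1, the carbon that bears the isobutyl group.

The step drawn here, read from left to right, is a [3,3]-sigmatropic rearrangement of an allylic cyanate or thiocyanate to an isocyanate or isothiocyanate.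

Which end of the bridge should move ahead? C7 carries two methyl groups. The forecaster reasoned that loss of S2-C7 would put positive character on a tertiary centre that the methyl groups should stabilise. It argued that bond breaking should therefore run ahead of bond making. The forecaster expected S2-C7 to be stretched far beyond its normal length with N9-C1 still long.

What should the position of the transition state be? The forecaster judged that the trisubstituted alkene and the isothiocyanate group would make the product the more stable end. It concluded that the transition state should be early, with only partial N9-C1 formation.

And the height of the climb? The forecaster thought that a tertiary leaving carbon should keep the barrier low enough for reaction near ambient conditions.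

Now the energies. The level is ωB97M-V/def2-TZVP//B3LYP-D3(BJ)/def2-SVP in the gas phase, the energies are given in electronic energy and a barrier is counted from the reactant at its lowest located minimum, unless something else is named. In the calculation the step has a 23.1 kcal/mol barrier at ωB97M-V/def2-TZVP//B3LYP-D3(BJ)/def2-SVP in the gas phase, in electronic energy, above the reactant at its lowest located minimum. The blind forecast of 24.0 kcal/mol for the barrier in electronic energy above the reactant at its lowest located minimum at ωB97M-V/def2-TZVP//B3LYP-D3(BJ)/def2-SVP in the gas phase proved 0.9 kcal/mol too high, which counts as a hit. For the whole step the calculation returns a reaction energy of -3.8 kcal/mol at ωB97M-V/def2-TZVP//B3LYP-D3(BJ)/def2-SVP in the gas phase, in electronic energy, between the reactant and the product, each at its lowest located minimum.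

What kind of point is the top of the climb? The optimised structure has a single imaginary frequency of 197i cm-1, and the reacting atoms form a ring of six atoms there. The path has a single stage. The mode divides its motion between the two bonds. N9-C1 makes up 71% of the stretching of the two forming and breaking bonds in the imaginary mode, and S2-C7 makes up 29% of the stretching of the two forming and breaking bonds in the imaginary mode.

How wide has the breaking bond opened? The path takes S2-C7 at 1.92 Å at the reactant end of the path to S2-C7 at 2.80 Å at the transition state. The forecast of 2.55 Å for S2-C7 proved 0.25 Å too short.

And the bond that forms? The path ends with N9-C1 at 1.45 Å at the product end of the path, and the saddle point has N9-C1 at 2.22 Å at the transition state. The forecast of 2.30 Å for N9-C1 proved 0.08 Å too long, which counts as a hit.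

What do the electrons say at that point? By bond order is meant the Wiberg bond order in the IAO basis, by charge the IAO charge, at B3LYP-D3(BJ)/def2-SVP. The two bonds that carry the reaction have an N9-C1 bond order of 0.25 at the transition state and an S2-C7 bond order of 0.20. On the thiocyanate side the structure has a C3-S2 bond order of 1.51 and an N9-C3 bond order of 2.41. In the allyl part it has a C7-C6 bond order of 1.49 and a C6-C1 bond order of 1.41.

Where does the charge sit? At the sulfur end the path has S2 with a charge of 0.18 e at the reactant end of the path and S2 with a charge of -0.09 e at the transition state. The carbon that lets go has C7 with a charge of 0.02 e at the reactant end of the path and C7 with a charge of 0.13 e at the transition state. At the other end of the bridge the path has N9 with a charge of -0.24 e at the reactant end of the path and N9 with a charge of -0.34 e at the transition state. Its partner has C1 with a charge of -0.11 e at the reactant end of the path and C1 with a charge of 0.03 e at the transition state.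

How far along the path does the saddle point stand? N9-C1 has made 26% of its change in bond order, and S2-C7 has made 77% of its change in bond order. At the transition state, N9-C1 is less advanced than S2-C7, and along the path S2-C7 changes before N9-C1. On average the two forming and breaking bonds stand at 51% of their change in bond order at the transition state. The blind forecast that the transition state would be early does not hold: the saddle point is central.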